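On seeing the two structures the forecaster thought that both molecules would be short of electrons and a poor match for each other. The step on the page is `O=[N+]([O-])/[CH:4]=[CH:9]/[CH:2]=[CH2:1].CC(=O)/[CH:8]=[CH:7]/C(F)(F)F>>CC(=O)[C@@H:8]1[C@@H:4]([N+](=O)[O-])[CH:9]=[CH:2][CH2:1][C@H:7]1C(F)(F)F`. The step drawn here, read from left to right, is a Diels-Alder reaction. Partner A is `[CH2:1]=[CH:2]/[CH:9]=[CH:4]/[N+](=O)[O-]`, which bears C1, C2, C4 and C9, and partner B is `CC(=O)/[CH:8]=[CH:7]/C(F)(F)F`, which bears C7 and C8.

Reading the drawing, the nitro group sits on C4, the acetyl group on C8 and the trifluoromethyl group on C7, while the end carbon C1 carries only hydrogens. C1-C7 and C4-C8 form as new bonds and a six-membered ring closes. C2-C9 rises to a double bond, and C1-C2, C9-C4 and C7-C8 each drop to a single bond.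

The forecaster reasoned that the nitro group would drain partner A. It reasoned that the acetyl and trifluoromethyl groups would do the same to partner B. A poor orbital match between two such pieces should push the barrier up. The forecaster mistook the unsubstituted end C1 for the most nucleophilic carbon of partner A, though the nitro group makes C1 the electrophilic end. It reasoned that C7 would be the most electrophilic carbon of partner B in spite of the trifluoromethyl group. On the forecaster's view, that pairing should make C1-C7 the more advanced bond. The forecaster reasoned that C4-C8 would trail because it joins a carbon bearing a nitro group to one bearing an acetyl group, and that this bond would be long at the transition state. The forecaster concluded that one fairly advanced bond and one long bond would make the transition state central.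

Now for the energies. Unless something else is named, barriers are counted from the separated molecules and given in electronic energy, in the gas phase, at ωB97M-V/def2-TZVP//B3LYP-D3(BJ)/def2-SVP. The balance for the whole step is a reaction energy that comes to -50.7 kcal/mol in electronic energy between the separate, relaxed molecules of the two sides at ωB97M-V/def2-TZVP//B3LYP-D3(BJ)/def2-SVP in the gas phase. On the orbital side, the gap from the HOMO of partner B to the LUMO of partner A at B3LYP-D3(BJ)/def2-SVP, 4.5 eV, is smaller than the gap from the HOMO of partner A to the LUMO of partner B at B3LYP-D3(BJ)/def2-SVP, 5.2 eV.

The climb has two parts: the cost of bending each partner and the energy of their contact. The 18.1 kcal/mol of electronic energy to distort partner A, the 11.5 kcal/mol of electronic energy to distort partner B and the electronic interaction energy of -24.3 kcal/mol between them add up to the barrier of 5.3 kcal/mol in electronic energy above the separated molecules at B3LYP-D3(BJ)/def2-SVP in the gas phase. Other methods, used on the same structures, give other heights for the climb. With the saddle point and the minima on both sides kept as optimised at B3LYP-D3(BJ)/def2-SVP, the barrier in electronic energy above the separated molecules in the gas phase comes to 5.3 kcal/mol at B3LYP-D3(BJ)/def2-SVP, 17.8 kcal/mol at B3LYP/6-31G(d), 11.7 kcal/mol at B3LYP-D3(BJ)/def2-TZVP, 9.1 kcal/mol at PBE0-D3(BJ)/def2-TZVP and 13.7 kcal/mol at ωB97M-V/def2-TZVP. The blind forecast of 25.0 kcal/mol for the barrier in electronic energy above the separated molecules at ωB97M-V/def2-TZVP//B3LYP-D3(BJ)/def2-SVP in the gas phase was 11.3 kcal/mol too high.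

Next comes the geometry. The optimised structure has C1-C7 at 2.11 Å at the transition state. The forecast of 2.15 Å for C1-C7 was 0.04 Å too long, which counts as a hit. The bond at the nitro-bearing carbon shows C4-C8 at 2.45 Å. The forecast of 2.50 Å for C4-C8 was 0.05 Å too long, which counts as a hit. For scale, the finished ring has C1-C7 at 1.54 Å at the product end of the path and C4-C8 at 1.53 Å.

Bond orders are Wiberg bond orders in the IAO basis and charges are IAO charges, at B3LYP-D3(BJ)/def2-SVP. The two new bonds stand as C1-C7 with a bond order of 0.42 at the transition state and C4-C8 with a bond order of 0.25. Along the carbon chain of partner A the calculation shows C1-C2 with a bond order of 1.45, C9-C4 with a bond order of 1.49 and C2-C9 with a bond order of 1.38. In partner B there is C7-C8 with a bond order of 1.45. Charge moves between the molecules as well: partner A has given up 0.06 e of charge at the transition state, and partner B has taken up 0.06 e of charge at the transition state. The path has a single stage. C1-C7 has made 42% of its change in bond order at the transition state, and C4-C8 has made 26% of its change in bond order. The two forming bonds have made 34% of their change in bond order on average. The blind forecast that the transition state would be central does not hold: the transition state is early.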